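`C/[C:3](O)=[C:7](/N)N[C:1](N)=[O:8]`

Notes to self on the level check for this ring closure. The bonds change in a ring of four atoms at the saddle point: C1, O8, C3 and C7. In the reactant `C/[C:3](O)=[C:7](/N)N[C:1](N)=[O:8]` these four atoms belong to two separate double bonds. C3 and C7 are the two alkene carbons; C3 carries the methyl and the hydroxyl group, C7 carries an amino group and the nitrogen that links it to C1. C1 is the carbonyl carbon, with its own amino group, and O8 is the carbonyl oxygen.

Going to the product `C[C:3]1(O)[O:8][C:1]2(N)N[C:7]21N`, C1-C7 forms and C3-O8 forms. C7-C3 drops to a single bond, and C1-O8 drops to a single bond. C1 and C7 were already tied through the linking nitrogen, so the new carbon-carbon bond closes a three-membered ring with that nitrogen, and it shares this bond with a four-membered ring that holds O8. The whole step is `C/[C:3](O)=[C:7](/N)N[C:1](N)=[O:8]>>C[C:3]1(O)[O:8][C:1]2(N)N[C:7]21N`.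

The saddle point and the minima on both sides were optimised at B3LYP-D3(BJ)/def2-SVP; every other level is a single point on those geometries. What is open: how high is the barrier, and how much does the number move when the level changes? Which way does each change go?

Convention before any energy: unless something else is named, an energy here is an electronic energy at B3LYP-D3(BJ)/def2-SVP in the gas phase, and a barrier is counted from the minimum at the reactant end of the path.

Shifts come before the absolute values, and I take the levels by name, starting with the one that keeps the basis set of the geometry's own level. For this saddle point the calculation gives that, in electronic energy in the gas phase, the change from B3LYP-D3(BJ)/def2-SVP to B3LYP/def2-SVP//B3LYP-D3(BJ)/def2-SVP moves the barrier, counted from the minimum at the reactant end of the path, by 0.2 kcal/mol, which counts as about the same. Next is a level with another basis set. There the calculation gives that, in electronic energy in the gas phase, the change from B3LYP-D3(BJ)/def2-SVP to M06-2X/def2-TZVP//B3LYP-D3(BJ)/def2-SVP lowers the barrier, counted from the minimum at the reactant end of the path, by 3.3 kcal/mol. The remaining level keeps that second basis set, and the calculation gives that, in electronic energy in the gas phase, the change from B3LYP-D3(BJ)/def2-SVP to ωB97M-V/def2-TZVP//B3LYP-D3(BJ)/def2-SVP lowers the barrier, counted from the minimum at the reactant end of the path, by 4.7 kcal/mol.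

Now the barriers themselves, in the same order of levels. According to the calculation, the barrier in electronic energy above the minimum at the reactant end of the path in the gas phase, always with the saddle point and the minima on both sides as optimised at B3LYP-D3(BJ)/def2-SVP, comes to 81.7 kcal/mol at B3LYP-D3(BJ)/def2-SVP, 82.0 kcal/mol at B3LYP/def2-SVP, 78.4 kcal/mol at M06-2X/def2-TZVP and 77.1 kcal/mol at ωB97M-V/def2-TZVP.

The reaction energies get a paragraph of their own, again in that order. How does the bicyclic product stand against the open reactant at each level? At the geometry's own level the calculation gives a 58.0 kcal/mol reaction energy in electronic energy between the minima at the two ends of the path at B3LYP-D3(BJ)/def2-SVP in the gas phase. The single points start with a 57.9 kcal/mol reaction energy in electronic energy between the minima at the two ends of the path at B3LYP/def2-SVP//B3LYP-D3(BJ)/def2-SVP in the gas phase. Then comes a 51.4 kcal/mol reaction energy in electronic energy between the minima at the two ends of the path at M06-2X/def2-TZVP//B3LYP-D3(BJ)/def2-SVP in the gas phase. The remaining single point gives a 50.1 kcal/mol reaction energy in electronic energy between the minima at the two ends of the path at ωB97M-V/def2-TZVP//B3LYP-D3(BJ)/def2-SVP in the gas phase.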